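The five-membered ring of `CC(C)Oc1cccc(-[n:6]2[n:4][n:7][c:5](C)[n:9]2)c1` carries a methyl group on C5 and, on N6, an aryl ring with an isopropoxy group in the meta position. N4 and N7 carry no group, and N9 is joined to both N6 and C5. The step as drawn is `CC(C)Oc1cccc(-[n:6]2[n:4][n:7][c:5](C)[n:9]2)c1>>CC(C)Oc1cccc([N-:6][N+:9]#[C:5]C)c1.[N:7]#[N:4]`. As drawn, from left to right, this step is a loss of dinitrogen from a 2,5-disubstituted tetrazole to a nitrile imine.

Two ring bonds break, C5-N7 and N6-N4. N4 and N7 leave as `N#N`, and C5, N9 and N6 remain joined in `C[C:5]#[N+:9][N-:6]c1cccc(OC(C)C)c1`, where N6 bears the negative formal charge and N9 the positive one.

What would one expect from the structures alone? The forecaster reasoned that the stabilized ring would resist being broken up even with dinitrogen leaving. It judged that N6-N4 should give way first, since a nitrogen-nitrogen single bond should be the weakest link in the ring. Once N6-N4 stretched, N4-N7 should begin to acquire triple-bond character, while N7 should still hang on C5. The cleavage of C5-N7 should then come as C5-N9 tightened. The forecaster concluded that these staggered cleavages would give one transition state with two recognizable stages of bond breaking. It expected that transition state to sit near the middle of the path, since it judged that the lost ring stabilization and the very stable dinitrogen would offset each other.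

What follows is electronic energy at B3LYP-D3(BJ)/def2-SVP in the gas phase wherever nothing else is named, with each barrier counted from the minimum at the reactant end of the path. By bond order is meant the Wiberg bond order in the IAO basis, by charge the IAO charge.

Take C5-N7 and N6-N4 on the way up: at 26% of the stretch of the path in which the bonds change the electronic energy at B3LYP-D3(BJ)/def2-SVP in the gas phase is 27.7 kcal/mol above the minimum at the reactant end of the path, with C5-N7 at 1.40 Å (bond order 1.14), N6-N4 at 1.83 Å (0.72).

Where does the transition state lie? The transition state comes at 59% of the stretch of the path in which the bonds change. The blind forecast that the transition state would be central does not hold: the two breaking bonds have made 68% of their change in bond order at the transition state, on average: by that measure (under 40% early, over 60% late) it is late; where it lies on the way, in per cent of the stretch, is another measure.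

How high does it stand? The calculation finds a barrier in electronic energy above the minimum at the reactant end of the path at ωB97M-V/def2-TZVP//B3LYP-D3(BJ)/def2-SVP in the gas phase that comes to 47.0 kcal/mol. Beside it stands a barrier in electronic energy above the minimum at the reactant end of the path at B3LYP-D3(BJ)/def2-SVP in the gas phase that comes to 39.5 kcal/mol. The blind forecast of 40.0 kcal/mol for the barrier in electronic energy above the minimum at the reactant end of the path at B3LYP-D3(BJ)/def2-SVP in the gas phase was 0.5 kcal/mol too high, which counts as a hit.

Do the two bonds change together or one after the other? The blind forecast that N6-N4 would change before C5-N7 along the path holds: along the path C5-N7 lags behind N6-N4. N6-N4 is half changed at 32% of the stretch of the path in which the bonds change, and C5-N7 is half changed at 54% of that stretch.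

As to the shape of the path, the blind forecast that the path would run in two stages does not hold: the path runs in one stage.

On the descent, look again at C5-N7 and N6-N4: at 99% of the stretch of the path in which the bonds change the electronic energy at B3LYP-D3(BJ)/def2-SVP in the gas phase is 26.7 kcal/mol above the minimum at the reactant end of the path, with C5-N7 at 2.44 Å (bond order 0.07), N6-N4 at 2.50 Å (0.07).

The point at 99% of that stretch is not the path's end: its energy stands 8.2 kcal/mol above the minimum at the product end of the path. The whole step has a reaction energy of 18.5 kcal/mol in electronic energy between the minima at the two ends of the path at B3LYP-D3(BJ)/def2-SVP in the gas phase.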